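As drawn in `C[CH:8]=[N+:3]=[N-:4].CC(=O)O[CH:5]=[C:6](C)C>>CC(=O)O[C@@H:5]1[N:4]=[N:3][C@@H:8](C)[C:6]1(C)C`, C8 of the diazo molecule carries one methyl group and one hydrogen, C5 of the alkene carries the acetoxy group and one hydrogen, and its neighbour C6 carries two methyl groups. As drawn, from left to right, this step is a 1,3-dipolar cycloaddition of a diazo compound to an alkene. The diazo molecule is diazoethane: a chain of three atoms, C8, N3 and N4, with C8 double-bonded to N3 and N3 double-bonded to N4, a formal positive charge on N3 and a formal negative charge on the terminal atom N4. The alkene is an enol acetate, isobutenyl acetate. Its double bond C6-C5 joins C5, bonded to the ester oxygen, to C6, bonded to two methyl carbons. That oxygen links C5 to the acetyl group, which stands outside the set of reacting atoms. Two bonds form, and they join the ends of the three-atom chain to the two alkene carbons. C8-C6 forms between the carbon of the diazo molecule and the alkene carbon with the two methyl groups. N4-C5 forms between the terminal nitrogen and the alkene carbon with the acetoxy group. C8-N3 drops to a single bond, and C6-C5 drops to a single bond. N3-N4 is drawn as a double bond on both sides of the arrow, and the product as drawn has formal charges on neither N3 nor N4. The product is a neutral pyrazoline whose ring is made up of C5, N4, N3, C8 and C6. In it C5 bears the acetoxy group and one hydrogen, C8 bears the methyl group and one hydrogen, and C6 bears its two methyl groups beside its two ring bonds. C5 and C8 are drawn with defined configuration. B3LYP-D3(BJ)/def2-SVP for energies, geometries and harmonic frequencies alike, ideal gases at 298.15 K and 1 atm each; in this class two molecules meet at the saddle point, and barriers count from the separated molecules. Added here are the changes in zero-point energy and thermal enthalpy and the entropy term, which is minus the temperature times the change in entropy. A correction of +16.0 kcal/mol leads from 16.0 kcal/mol in electronic energy to 32.0 kcal/mol in free energy. Two molecules become one unit at the saddle point, so free motion turns into vibration: the entropy term alone comes to +15.3 kcal/mol. 641 reactions counted for the class: a median correction of +14.4 kcal/mol, four in five between +13.4 kcal/mol and +15.5 kcal/mol; here it lies over that range. Adding 14.4 kcal/mol to the electronic barrier of each of these reactions gave the one in free energy to within 1.1 kcal/mol in at least four cases in five: the margin to keep. For this reaction the sum is 30.4 kcal/mol, the computed barrier 32.0 kcal/mol: a gap of 1.6 kcal/mol, outside the margin.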